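Before any number, what does the drawing itself settle? The reactant `C[C:4]1=[C:1](c2c(F)c(F)c(F)c(F)c2F)[CH2:2][S:5](=O)(=O)[CH2:8]1` is a five-membered ring. Its sulfur, S5, carries two oxygens and is flanked by two methylene carbons, C2 and C8. C1 and C4 share the ring double bond; C1 bears the pentafluorophenyl group and C4 the methyl group. Neither group stands on a carbon bonded to sulfur. As drawn, from left to right, this step is a cheletropic loss of sulfur dioxide from a 3-sulfolene to a diene. Two bonds must break, C2-S5 and C8-S5. C2-C1 rises to a double bond, C4-C8 rises to a double bond, and C1-C4 drops to a single bond. What leaves is `O=S=O`, and what stays is the diene `C=C(C)C(=C)c1c(F)c(F)c(F)c(F)c1F`.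

From these structures the forecaster expected neither ring substituent to change the mechanism. It expected the methyl group to stabilise the developing diene. It also expected the pentafluorophenyl group to twist out of the diene plane, so that its stabilising effect should stay modest. The forecaster concluded that both groups should lower the barrier a little against an unsubstituted ring. The forecaster reasoned that the loss of two carbon-sulfur sigma bonds would outweigh the gain of one pi bond and the sulfur-oxygen system. It expected the conjugated diene to pull that cost down somewhat.

So how high is the saddle point, and what does that height mean? First the convention: energies are given in electronic energy at ωB97M-V/def2-TZVP//B3LYP-D3(BJ)/def2-SVP in the gas phase, unless something else is named, and a barrier is counted from the reactant at its lowest located minimum. Counted that way, the climb comes out as a barrier of 36.9 kcal/mol in electronic energy above the reactant at its lowest located minimum at ωB97M-V/def2-TZVP//B3LYP-D3(BJ)/def2-SVP in the gas phase. The blind forecast of 34.0 kcal/mol for the barrier in electronic energy above the reactant at its lowest located minimum at ωB97M-V/def2-TZVP//B3LYP-D3(BJ)/def2-SVP in the gas phase was 2.9 kcal/mol too low. The balance between the two ends of the step stands at a 19.4 kcal/mol reaction energy in electronic energy between the separate, relaxed molecules of the two sides at ωB97M-V/def2-TZVP//B3LYP-D3(BJ)/def2-SVP in the gas phase. The blind forecast of 13.0 kcal/mol for the reaction energy in electronic energy between the separate, relaxed molecules of the two sides at ωB97M-V/def2-TZVP//B3LYP-D3(BJ)/def2-SVP in the gas phase was 6.4 kcal/mol too low.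

Where exactly does the count begin? The path has a starting point of its own, and from that minimum the calculation has a barrier of 36.9 kcal/mol in electronic energy above the minimum at the reactant end of the path at ωB97M-V/def2-TZVP//B3LYP-D3(BJ)/def2-SVP in the gas phase.

What happens when the method is exchanged and the geometries are kept? The barrier in electronic energy above the reactant at its lowest located minimum in the gas phase, always with the saddle point and the minima on both sides as optimised at B3LYP-D3(BJ)/def2-SVP, comes to 22.6 kcal/mol at B3LYP-D3(BJ)/def2-SVP, 28.5 kcal/mol at B3LYP-D3(BJ)/def2-TZVP, 30.6 kcal/mol at PBE0-D3(BJ)/def2-SVP, 33.0 kcal/mol at ωB97X-D/6-311+G(d,p) and 36.9 kcal/mol at ωB97M-V/def2-TZVP. How far does each one stand from the level of the geometries? Within one functional, set against B3LYP-D3(BJ)/def2-SVP, B3LYP-D3(BJ)/def2-TZVP//B3LYP-D3(BJ)/def2-SVP raises the barrier, counted from the reactant at its lowest located minimum, by 5.9 kcal/mol, both in electronic energy in the gas phase. With the basis kept and the functional exchanged, set against B3LYP-D3(BJ)/def2-SVP, PBE0-D3(BJ)/def2-SVP//B3LYP-D3(BJ)/def2-SVP raises the barrier, counted from the reactant at its lowest located minimum, by 8.0 kcal/mol, both in electronic energy in the gas phase. With both exchanged, set against B3LYP-D3(BJ)/def2-SVP, ωB97X-D/6-311+G(d,p)//B3LYP-D3(BJ)/def2-SVP raises the barrier, counted from the reactant at its lowest located minimum, by 10.4 kcal/mol, both in electronic energy in the gas phase.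

What does a surrounding medium do to the climb? Four continuum treatments of two solvents speak to that. Going from the gas phase to a conductor-like polarizable continuum model of acetonitrile at B3LYP-D3(BJ)/def2-SVP, in electronic energy, raises the barrier, counted from the reactant at its lowest located minimum, by 1.3 kcal/mol. With the other model of that solvent, going from the gas phase to the SMD (solvation model based on density) continuum model of acetonitrile at B3LYP-D3(BJ)/def2-SVP, in electronic energy, raises the barrier, counted from the reactant at its lowest located minimum, by 1.6 kcal/mol. In the second solvent, going from the gas phase to a conductor-like polarizable continuum model of toluene at B3LYP-D3(BJ)/def2-SVP, in electronic energy, moves the barrier, counted from the reactant at its lowest located minimum, by 0.8 kcal/mol, which counts as about the same. With its other model, going from the gas phase to the SMD (solvation model based on density) continuum model of toluene at B3LYP-D3(BJ)/def2-SVP, in electronic energy, raises the barrier, counted from the reactant at its lowest located minimum, by 1.1 kcal/mol.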